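`C=[C:9](C)[N:5](N)[C:3](=O)[O:7]C`

A ring of four atoms, C9, N5, C3 and O7, holds the bonds that change at the saddle point of this step: `C=[C:9](C)[N:5](N)[C:3](=O)[O:7]C>>C=[C:9](C)[O:7]C.N[N:5]=[C:3]=O`.

What do the structures say on their own? Read the reactant atom by atom. N5 carries three neighbours: an amino nitrogen, the alkenyl carbon C9 and the carbonyl carbon C3. C3 carries the carbonyl oxygen and the methoxy oxygen O7. C9 carries a methyl group and a methylene end.

What has to change on the way to the products? The methoxy group ends up on C9, in `C=[C:9](C)[O:7]C`, and N5 stays bonded to C3, in `N[N:5]=[C:3]=O`. So C9-O7 forms, N5-C9 breaks and C3-O7 breaks. N5-C3 rises to a double bond. One molecule has become two, and the amino nitrogen has stayed on N5.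

Where do the structures of the path come from? The saddle point and the minima on both sides were optimised at B3LYP-D3(BJ)/def2-SVP in gas phase, and every other level here is a single point on those geometries. Energies are given in electronic energy at B3LYP-D3(BJ)/def2-SVP in the gas phase, unless something else is named, and a barrier is counted from the minimum at the reactant end of the path.

What does the dispersion term do to the barrier of this step? At B3LYP-D3(BJ)/def2-SVP, in electronic energy, the D3(BJ) dispersion term moves the barrier, counted from the minimum at the reactant end of the path, by 0.9 kcal/mol, which counts as about the same.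

What happens on going to M06-2X/def2-TZVP? Set against B3LYP-D3(BJ)/def2-SVP, M06-2X/def2-TZVP//B3LYP-D3(BJ)/def2-SVP raises the barrier, counted from the minimum at the reactant end of the path, by 2.6 kcal/mol, both in electronic energy in the gas phase.

And on going to ωB97M-V/def2-TZVP? Set against B3LYP-D3(BJ)/def2-SVP, ωB97M-V/def2-TZVP//B3LYP-D3(BJ)/def2-SVP moves the barrier, counted from the minimum at the reactant end of the path, by 0.7 kcal/mol, which counts as about the same, both in electronic energy in the gas phase.

How high, then, is the barrier itself at each of these levels? With the saddle point and the minima on both sides kept as optimised at B3LYP-D3(BJ)/def2-SVP, the barrier in electronic energy above the minimum at the reactant end of the path in the gas phase comes to 78.5 kcal/mol at B3LYP-D3(BJ)/def2-SVP, 79.5 kcal/mol at B3LYP/def2-SVP, 81.1 kcal/mol at M06-2X/def2-TZVP and 79.3 kcal/mol at ωB97M-V/def2-TZVP.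

What separates the reactant from the two products at the far end of the path? The step carries a reaction energy of 25.6 kcal/mol in electronic energy between the minima at the two ends of the path at B3LYP-D3(BJ)/def2-SVP in the gas phase. Next comes a reaction energy of 25.3 kcal/mol in electronic energy between the minima at the two ends of the path at B3LYP/def2-SVP//B3LYP-D3(BJ)/def2-SVP in the gas phase. The calculation then has a reaction energy of 25.9 kcal/mol in electronic energy between the minima at the two ends of the path at M06-2X/def2-TZVP//B3LYP-D3(BJ)/def2-SVP in the gas phase. The last entry for this step is a reaction energy of 26.1 kcal/mol in electronic energy between the minima at the two ends of the path at ωB97M-V/def2-TZVP//B3LYP-D3(BJ)/def2-SVP in the gas phase.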